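Reactant end of the path, nothing has moved yet, two separate molecules: `C[C:4]#[N+:1][O-:5].COC(=O)[C:3]1=[CH:7]CCC1=O>>COC(=O)[C@@:3]12C(=O)CC[C@@H:7]1[O:5][N:1]=[C:4]2C`. The step drawn here, read from left to right, is a 1,3-dipolar cycloaddition of a nitrile oxide to an alkene.

The left partner, `C[C:4]#[N+:1][O-:5]`, offers a chain of three reacting atoms: C4, N1, O5. A methyl group sits on C4, and that is the only substituent on the chain. As drawn, C4 is triply bonded to N1, N1 carries the formal positive charge, and O5 carries the formal negative charge and has N1 as its sole neighbour.

The right partner, `COC(=O)[C:3]1=[CH:7]CCC1=O`, is a five-membered carbocycle with one ring ketone, and its alkene, C3-C7, lies inside the ring. Going through the two alkene carbons atom by atom: C3 bears the methyl ester group, and its neighbour in the ring is the ketone carbon, so C3 has two carbonyl carbons attached and no hydrogen. C7 bears one hydrogen and a ring methylene group. The two ends of the alkene are therefore different, and the drawn product says which end goes where.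

C4-C3 forms and O5-C7 forms: the carbon end of the chain goes to the ester-bearing carbon, the oxygen end to the carbon with the hydrogen. In the same step C3-C7 drops to a single bond and C4-N1 drops to a double bond. N1-O5 is drawn single on both sides. The formal charges are gone from the drawing of the product.

The product is `COC(=O)[C@@:3]12C(=O)CC[C@@H:7]1[O:5][N:1]=[C:4]2C`. Its new five-membered ring runs C3, C4, N1, O5, C7, and it shares the C3-C7 bond with the carbocycle, so the product is bicyclic. C3 now has four carbon neighbours: C4, C7, the ester carbon and the ketone carbon. C7 has O5, its hydrogen, C3 and the ring methylene group. C4 keeps its methyl group. The ester group and the ring ketone are carried through untouched, and both C3 and C7 are drawn as stereocentres.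

At the saddle point the reacting atoms form a ring of five atoms, and a carbonyl group lies s-cis to the reacting double bond beside it. Now for the question these notes are about: where along the path does that saddle point lie?

Counted from the complex of the two partners, the energies are electronic, at B3LYP-D3(BJ)/def2-SVP in the gas phase; how far a bond has come is measured by the share made of its change in Wiberg bond order from end to end of the path. 14.5 kcal/mol up to the saddle point, -28.0 kcal/mol from end to end of the path. The saddle point has C4-C3 at 2.25 Å (bond order 0.25) and O5-C7 at 2.07 Å (bond order 0.34). There the two forming bonds have come 31% of their way on the mean; in its class, 1,461 steps computed alike, the median is 26% and eight of ten lie between 21% and 31%: this step lies at the upper edge of that span, within a point of its end. Up to a reaction energy of -34.6 kcal/mol, their median, these steps make up the more downhill half, with saddle points at a median of 24%; the other half at 29%: in this class the bonds have come less far at the saddle points of the more downhill steps; this step is of the less downhill half. Three classes computed alike, in the order of their median reaction energies, each with that median and with the median of how far the bonds have come at its saddle points: this step's class, 1,461 steps: -34.6 kcal/mol, 26%; a four-electron ring opening of a 2H-oxete, 209 steps: -27.6 kcal/mol, 48%; an electrocyclic ring opening of a cyclobutenone to a vinylketene, 632 steps: -1.5 kcal/mol, 59%. On a next step of this step's class allow for 5 points to either side of the class's median: eight of ten or more of its steps lie within that; less far the more downhill that next step is. For steps of this kind the more reliable ωB97M-V/def2-TZVP puts the reaction energy about 10 kcal/mol lower than B3LYP-D3(BJ)/def2-SVP does, which would make it about -38 kcal/mol for this step. At ωB97M-V/def2-TZVP the median reaction energy for this step's class would be about -45 kcal/mol in place of -34.6 kcal/mol.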